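The dipole `C[N+:8](=[CH2:3])[N-:5]C(=O)C(F)(F)F` has two ends that can bond. C3 is a methylene end, doubly bonded to N8, which carries the positive formal charge and a methyl group. N5 is joined to N8, carries the negative formal charge and bears a trifluoroacetyl group. The alkene `CS(=O)(=O)[C:1](C)=[CH2:9]` has two distinct ends: C1 bears a methylsulfonyl group and a methyl group, while C9 is a bare methylene end. Neither partner is symmetrical, so the ends of the dipole can meet the ends of the alkene in two ways.

One way forms C3-C9 and N5-C1, as drawn in `C[N+:8](=[CH2:3])[N-:5]C(=O)C(F)(F)F.CS(=O)(=O)[C:1](C)=[CH2:9]>>CS(=O)(=O)[C@@:1]1(C)[N:5](C(=O)C(F)(F)F)[N:8](C)[CH2:3][CH2:9]1`, and puts the substituted carbon at nitrogen. The other forms C3-C1 and N5-C9, as drawn in `C[N+:8](=[CH2:3])[N-:5]C(=O)C(F)(F)F.CS(=O)(=O)[C:1](C)=[CH2:9]>>CS(=O)(=O)[C@@:1]1(C)[CH2:3][N:8](C)[N:5](C(=O)C(F)(F)F)[CH2:9]1`, and puts the substituted carbon at carbon. In both, C3-N8 and C1-C9 each drop to a single bond. Each of these two ways divides again by the shape of the transition state, endo or exo, which makes four paths. Each product holds a five-membered ring, and the products of the two shapes are drawn as mirror images, such as `CN1CC[C@@](C)(S(C)(=O)=O)N1C(=O)C(F)(F)F` and `CN1CC[C@](C)(S(C)(=O)=O)N1C(=O)C(F)(F)F`, or `CN1C[C@](C)(S(C)(=O)=O)CN1C(=O)C(F)(F)F` and `CN1C[C@@](C)(S(C)(=O)=O)CN1C(=O)C(F)(F)F`. The configuration drawn at C1 is arbitrary, since each path gives both enantiomers.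

From the structures alone, one could expect a ranking of the four paths. The forecaster reasoned that the trifluoroacetyl group would drain electron density from N5, and so mistook C3 for the nucleophilic end of the dipole, which in an azomethine imine is the terminal nitrogen, N5. The methylsulfonyl group should polarize the alkene, with C9 expected to be the electrophilic position. The forecaster argued that, on this mistaken view of the dipole, pairing C3 with C9 would be the natural match, and that it would keep C3 away from the substituted carbon. The forecaster expected that both paths with the substituted carbon at nitrogen would have barriers below both paths with the substituted carbon at carbon. The forecaster thought that a weak attraction between the sulfonyl oxygens and the positive nitrogen would be outweighed by the size of the sulfonyl group. The forecaster judged that exo would lie below endo within each pair, with the exo substituted carbon at nitrogen path expected to have the smallest barrier of the four.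

Energies are given in electronic energy at ωB97M-V/def2-TZVP//B3LYP-D3(BJ)/def2-SVP in the gas phase, unless something else is named, and a barrier is counted from the separated molecules. Now the ranking of the four barriers. The blind forecast that the barriers would rise in the order the exo substituted carbon at nitrogen path, the endo substituted carbon at nitrogen path, the exo substituted carbon at carbon path and the endo substituted carbon at carbon path does not hold: in rising order of the barrier in electronic energy above the separated molecules at ωB97M-V/def2-TZVP//B3LYP-D3(BJ)/def2-SVP in the gas phase: the endo substituted carbon at carbon path, 4.7 kcal/mol; the exo substituted carbon at carbon path, 7.8 kcal/mol, and the endo substituted carbon at nitrogen path, 8.7 kcal/mol, about the same; the exo substituted carbon at nitrogen path, 13.3 kcal/mol.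

The two paths that share C3-C1 and N5-C9 differ in shape alone. The endo substituted carbon at carbon path is favoured over the exo substituted carbon at carbon path, of the paths computed: the barrier in electronic energy above the separated molecules at ωB97M-V/def2-TZVP//B3LYP-D3(BJ)/def2-SVP in the gas phase of the endo substituted carbon at carbon path lies 3.1 kcal/mol below that of the exo substituted carbon at carbon path. Across the two ways of joining the ends, the barrier in electronic energy above the separated molecules at ωB97M-V/def2-TZVP//B3LYP-D3(BJ)/def2-SVP in the gas phase of the endo substituted carbon at carbon path lies 4.0 kcal/mol below that of the endo substituted carbon at nitrogen path. The four barriers span a range of 8.6 kcal/mol between the lowest and the highest value of the barrier in electronic energy above the separated molecules at ωB97M-V/def2-TZVP//B3LYP-D3(BJ)/def2-SVP in the gas phase in the series.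

The saddle points themselves come next. Bond orders are Wiberg bond orders in the IAO basis, at B3LYP-D3(BJ)/def2-SVP. The transition state is early in all four paths.

Where C3 meets C9 and N5 meets C1, the endo structure has lengths of 2.23 Å for C3-C9 and 2.41 Å for N5-C1 at the transition state of the endo substituted carbon at nitrogen path. In terms of bond order, C3-C9 has covered 31% of the way to its product bond order, and N5-C1 has covered 20% of the way to its product bond order. The exo counterpart has lengths of 2.19 Å for C3-C9 and 2.39 Å for N5-C1 at the transition state of the exo substituted carbon at nitrogen path. Its bond orders give a parallel account: C3-C9 has covered 35% of the way to its product bond order, and N5-C1 has covered 22% of the way to its product bond order.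

Where C3 meets C1 and N5 meets C9, the exo structure has lengths of 2.27 Å for C3-C1 and 2.12 Å for N5-C9 at the transition state of the exo substituted carbon at carbon path. Here C3-C1 has covered 35% of the way to its product bond order, and N5-C9 has covered 38% of the way to its product bond order. Read together by the calculation, N5-C9 and C3-C1 are about equally far along at the transition state of the exo substituted carbon at carbon path. The endo counterpart has lengths of 2.28 Å for C3-C1 and 2.10 Å for N5-C9 at the transition state of the endo substituted carbon at carbon path. For this structure, C3-C1 has covered 33% of the way to its product bond order, and N5-C9 has covered 37% of the way to its product bond order. The same question receives the same kind of answer: N5-C9 and C3-C1 are about equally far along at the transition state of the endo substituted carbon at carbon path.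

Now the products. In rising order of the reaction energy in electronic energy between the separate, relaxed molecules of the two sides at ωB97M-V/def2-TZVP//B3LYP-D3(BJ)/def2-SVP in the gas phase: the endo substituted carbon at nitrogen path, -47.9 kcal/mol, and the exo substituted carbon at nitrogen path, -47.9 kcal/mol, and the endo substituted carbon at carbon path, -47.0 kcal/mol, and the exo substituted carbon at carbon path, -47.0 kcal/mol, about the same.

A final look goes to the level used for the geometries, where the calculation has a barrier of -4.5 kcal/mol in electronic energy above the separated molecules at B3LYP-D3(BJ)/def2-SVP in the gas phase on the endo substituted carbon at carbon path and a barrier of -0.8 kcal/mol in electronic energy above the separated molecules at B3LYP-D3(BJ)/def2-SVP in the gas phase on the exo substituted carbon at carbon path. For the two nitrogen paths it has a barrier of -0.3 kcal/mol in electronic energy above the separated molecules at B3LYP-D3(BJ)/def2-SVP in the gas phase on the endo substituted carbon at nitrogen path and a barrier of 4.4 kcal/mol in electronic energy above the separated molecules at B3LYP-D3(BJ)/def2-SVP in the gas phase on the exo substituted carbon at nitrogen path.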